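Start with the groups around the reacting atoms, read straight off the drawing: `COC(=O)C[C:7]([C-:1](C#N)[N+:4](C)=[CH2:9])=[O:2]>>COC(=O)C[C:7]1=[C:1](C#N)[N:4](C)[CH2:9][O:2]1`. As drawn, from left to right, this step is a ring closure of an acyl azomethine ylide to a 4-oxazoline.

The molecule on the left is an open chain. C1 carries the cyano group and a negative formal charge, and it is bonded to both N4 and C7. N4 carries a methyl group and a positive formal charge, and its double bond runs to C9, a methylene end with two hydrogens. C7 is a carbonyl carbon, double-bonded to O2, and its remaining neighbour is a methylene group that leads on to the methyl ester. The molecule on the right is a five-membered ring made up of O2, C7, C1, N4 and C9, and both formal charges are gone from the drawing. The new bond is C9-O2, which joins the methylene end to the carbonyl oxygen. No atom leaves its partner as drawn. N4-C9 drops to a single bond. C7-O2 drops to a single bond as well. C1-C7 rises to a double bond, with the cyano group at C1 and the ester side chain at C7. C9 is bonded to both N4 and O2 on the product side, and it keeps its two hydrogens.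

By reaction energy is meant the difference between the reactant and the product, each at its lowest located minimum; the two levels differ in how the energy is computed, not in the structures: the geometries are those of B3LYP-D3(BJ)/def2-SVP; all energies are electronic energies in the gas phase. This step's reaction energy is -6.7 kcal/mol at M06-2X/def2-TZVP and -8.2 kcal/mol at ωB97M-V/def2-TZVP: the reaction energy shifts by -1.5 kcal/mol. For this class (55 counted steps), shifts run from -1.5 kcal/mol to -0.7 kcal/mol in eight cases of ten, with a median of -1.2 kcal/mol; this step is among those counted and lies at the lower end of that span. For a further step of this class, its reaction energy at M06-2X/def2-TZVP less 1.2 kcal/mol stands for the one at ωB97M-V/def2-TZVP, usually to within 0.5 kcal/mol, as far as that span reaches from the median; the margin is on the shift between the two levels alone, not on how accurate either level is. This step by the rule: -6.7 kcal/mol less 1.2 kcal/mol comes to -7.9 kcal/mol; at ωB97M-V/def2-TZVP the calculation gives -8.2 kcal/mol, 0.3 kcal/mol away, inside the margin; without the median shift the two values lie 1.5 kcal/mol apart.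

How often such an estimate holds was counted on some computed cases of the class; for further cases it may hold less often.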